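Before trusting any barrier, ask what the drawing itself can settle: `FC(F)(F)/[CH:7]=[CH:2]/[CH:5]=[CH2:1].C[C:8](C(=O)C(F)(F)F)=[CH2:9]>>C[C@:8]1(C(=O)C(F)(F)F)[CH2:1][CH:5]=[CH:2][C@H:7](C(F)(F)F)[CH2:9]1`. C7 carries the trifluoromethyl group, and C1, at the other end of the chain, is a bare methylene end. C8 carries a methyl group and the trifluoroacetyl group, while C9 is a methylene end. The drawing joins C1 to C8 and C7 to C9, so two bonds form and a six-membered ring closes in the product. C5-C2 rises to a double bond; C1-C5 drops to a single bond, as do C2-C7 and C8-C9. The step drawn here, read from left to right, is a Diels-Alder reaction.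

What must be known about the structure behind any energy? At the saddle point the reacting atoms form a ring of six atoms; the arrangement is exo, with the trifluoroacetyl group as reference group, and s-cis. The saddle point and the minima on both sides were optimised at B3LYP-D3(BJ)/def2-SVP, and every other level in this account is a single point on those geometries.

Two questions stay open. How high is the barrier, and how much does that figure depend on the level chosen for the energy? Unless the sentence names something else, read every energy as electronic energy at B3LYP-D3(BJ)/def2-SVP in the gas phase and every barrier as measured from the separated molecules. At the geometry's own level the calculation places the step at a barrier of 9.5 kcal/mol above the separated molecules, in electronic energy at B3LYP-D3(BJ)/def2-SVP in the gas phase. For the whole step it finds a reaction energy of -43.6 kcal/mol between the separate, relaxed molecules of the two sides, in electronic energy at B3LYP-D3(BJ)/def2-SVP in the gas phase.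

What remains if only the basis set is exchanged? The step then has a barrier of 9.1 kcal/mol above the separated molecules, in electronic energy at B3LYP-D3(BJ)/6-31G(d)//B3LYP-D3(BJ)/def2-SVP in the gas phase and a reaction energy of -42.7 kcal/mol between the separate, relaxed molecules of the two sides, in electronic energy at B3LYP-D3(BJ)/6-31G(d)//B3LYP-D3(BJ)/def2-SVP in the gas phase. From B3LYP-D3(BJ)/def2-SVP to B3LYP-D3(BJ)/6-31G(d)//B3LYP-D3(BJ)/def2-SVP the barrier, counted from the separated molecules, moves by 0.4 kcal/mol: the two values count as about the same; both barriers are in electronic energy in the gas phase.

Is the figure any different under another functional, on that same basis set? Here the step has a barrier of 12.2 kcal/mol above the separated molecules, in electronic energy at M06-2X/6-31G(d)//B3LYP-D3(BJ)/def2-SVP in the gas phase and a reaction energy of -49.9 kcal/mol between the separate, relaxed molecules of the two sides, in electronic energy at M06-2X/6-31G(d)//B3LYP-D3(BJ)/def2-SVP in the gas phase. From B3LYP-D3(BJ)/def2-SVP to M06-2X/6-31G(d)//B3LYP-D3(BJ)/def2-SVP the barrier, counted from the separated molecules, rises by 2.7 kcal/mol; both barriers are in electronic energy in the gas phase.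

And what does M06-2X/def2-TZVP return? Computed there, the step has a barrier of 17.2 kcal/mol above the separated molecules, in electronic energy at M06-2X/def2-TZVP//B3LYP-D3(BJ)/def2-SVP in the gas phase and a reaction energy of -42.1 kcal/mol between the separate, relaxed molecules of the two sides, in electronic energy at M06-2X/def2-TZVP//B3LYP-D3(BJ)/def2-SVP in the gas phase. From B3LYP-D3(BJ)/def2-SVP to M06-2X/def2-TZVP//B3LYP-D3(BJ)/def2-SVP the barrier, counted from the separated molecules, rises by 7.7 kcal/mol; both barriers are in electronic energy in the gas phase.

One functional remains to be checked, on the basis set of the geometry's own level. That check yields a barrier of 8.0 kcal/mol above the separated molecules, in electronic energy at PBE0-D3(BJ)/def2-SVP//B3LYP-D3(BJ)/def2-SVP in the gas phase and a reaction energy of -53.7 kcal/mol between the separate, relaxed molecules of the two sides, in electronic energy at PBE0-D3(BJ)/def2-SVP//B3LYP-D3(BJ)/def2-SVP in the gas phase. From B3LYP-D3(BJ)/def2-SVP to PBE0-D3(BJ)/def2-SVP//B3LYP-D3(BJ)/def2-SVP the barrier, counted from the separated molecules, falls by 1.5 kcal/mol; both barriers are in electronic energy in the gas phase.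

What, finally, of PBE0-D3(BJ)/def2-TZVP? The last single point brings a barrier of 12.7 kcal/mol above the separated molecules, in electronic energy at PBE0-D3(BJ)/def2-TZVP//B3LYP-D3(BJ)/def2-SVP in the gas phase and a reaction energy of -45.2 kcal/mol between the separate, relaxed molecules of the two sides, in electronic energy at PBE0-D3(BJ)/def2-TZVP//B3LYP-D3(BJ)/def2-SVP in the gas phase. From B3LYP-D3(BJ)/def2-SVP to PBE0-D3(BJ)/def2-TZVP//B3LYP-D3(BJ)/def2-SVP the barrier, counted from the separated molecules, rises by 3.2 kcal/mol; both barriers are in electronic energy in the gas phase.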